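`C=[CH:8]C.C[N:3](N)[C:6]#N`

Start with the ring of four reacting atoms at the saddle point, C8, H8, N3 and C6, and keep those atoms in view as you read the reaction: `C=[CH:8]C.C[N:3](N)[C:6]#N>>C[NH:3]N.C=[C:8](C)[C:6]#N`. What changes in this step is this: a carbon-carbon bond forms, a hydrogen-nitrogen bond forms, a carbon-hydrogen bond breaks and a carbon-nitrogen bond breaks; the class of this step holds steps that start from two molecules, taken from a public data set and computed anew, that share one pattern of such changes with it. Of a structure only the changing bonds, and which of them have an atom in common, decide on membership; 10 non-hydrogen atoms is the largest member's size.

What are the two molecules? On the left you have propene, and C8 is its middle carbon. C8 carries a methyl group, a double bond to a methylene end, and H8, the one hydrogen on that carbon. The other molecule is a hydrazine with a cyano group on one of its nitrogens. That nitrogen is N3, and it carries a methyl group, an amino group and C6, with no hydrogen on it as drawn. C6 is the carbon of the cyano group, joined to its own nitrogen by a triple bond. Are there any charges to keep track of? Both molecules are drawn neutral, with no formal charge on any atom. Now, which bonds change? In propene, the C8-H8 bond breaks. In the hydrazine, the N3-C6 bond breaks. Between the two molecules, the N3-H8 bond forms and the C6-C8 bond forms. And what do you have on the right? You have methylhydrazine, in which N3 now bears the former H8, and methacrylonitrile, in which C8 now bears the cyano group.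

In this class two molecules meet at the saddle point; level, geometries and harmonic frequencies: B3LYP-D3(BJ)/def2-SVP; ideal gases, 298.15 K, 1 atm each; barriers count from the separated molecules. The Gibbs free energy of activation is the electronic barrier plus the changes in zero-point energy and thermal enthalpy, plus the entropy term, which is minus the temperature times the change in entropy. This step's barrier: 71.0 kcal/mol in electronic energy, 80.5 kcal/mol in free energy; the correction is +9.5 kcal/mol. Taken alone the entropy term amounts to +12.3 kcal/mol; joining two freely moving molecules into one unit at the saddle point trades translation and rotation for vibration. In the 130 steps counted for this class the median correction is +9.7 kcal/mol, four in five from +8.3 kcal/mol to +11.2 kcal/mol; this step's correction lies inside that range. With only the electronic barrier of a further step in hand: add 9.7 kcal/mol, keep 1.5 kcal/mol as margin; at least four of five counted steps lay inside. Here: 80.7 kcal/mol by the sum, 80.5 kcal/mol by the calculation: 0.2 kcal/mol apart, inside the margin.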